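What does this step do, atom by atom, to the molecule on the left?

Start with the groups at the reacting atoms in `CS[C:7](=[S:9])[O:4][C@@H:6]1C(=O)CCC[CH2:8]1>>CS[C:7]([SH:9])=[O:4].O=C1CCC[CH:8]=[CH:6]1`. The step drawn here, read from left to right, is a Chugaev elimination. The reactant is built on a cyclohexanone, a ring of six carbons with one ketone. C6 is the ring carbon right next to the ketone carbon; it carries one hydrogen and O4, and it is drawn as a stereocentre. C8 is the ring methylene carbon on the other side of C6, and H8 is one of its two hydrogens. O4 links C6 to C7, and C7 carries a methylthio group and a double bond to S9. On the right stand two separate molecules. One is cyclohexenone, with its alkene between C8 and C6 and the ketone carbon attached to C6. The other is a small open-chain molecule in which C7 carries the methylthio group, a double bond to O4 and a single bond to S9, and S9 bears the former H8. H8 passes from C8 to S9: C8-H8 breaks, and S9-H8 is the new bond. C6-O4 breaks as well. C8-C6 rises to a double bond. O4-C7 rises to a double bond, and C7-S9 drops to a single bond.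

The geometries come from B3LYP-D3(BJ)/def2-SVP and stay the same at both levels; the energies are electronic, in the gas phase; each reaction energy is taken between the separate, relaxed molecules of the two sides. This step's reaction energy is 3.3 kcal/mol at B3LYP/def2-SVP and 9.7 kcal/mol at B3LYP-D3(BJ)/def2-SVP; the shift is +6.4 kcal/mol. Within the class, over 148 counted steps, the median shift is +7.6 kcal/mol and eight of ten fall between +5.4 kcal/mol and +10.0 kcal/mol; this step is among those counted and lies inside that span. For a further step of this class, its reaction energy at B3LYP/def2-SVP plus 7.6 kcal/mol stands for the one at B3LYP-D3(BJ)/def2-SVP, give or take 2.4 kcal/mol, as far as that span reaches from the median; what the margin covers is the shift's spread among the counted steps, not the error of either level. For this step the rule yields 3.3 kcal/mol plus 7.6 kcal/mol, that is 10.9 kcal/mol; the value computed at B3LYP-D3(BJ)/def2-SVP is 9.7 kcal/mol, 1.2 kcal/mol away, inside the margin.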